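The bonds to be made and broken, named by their atom labels, can be read from the reaction as drawn: `[BH3-:3][NH3+:1].C/[N:2]=[CH:9]/C1CC1>>[BH2:3][NH2:1].C[NH:2][CH2:9]C1CC1`.

The step drawn here, read from left to right, is a transfer of two hydrogens from an amine borane to an imine.

Which bonds change? H1-N2 forms and H3-C9 forms. H1-N1 breaks and B3-H3 breaks. That makes two bonds formed and two bonds broken. C9-N2 drops to a single bond.

Which molecule supplies the two hydrogens? It is the amine borane `[BH3-:3][NH3+:1]`. B3 and N1 are joined by a single bond. B3 carries three hydrogens, H3 among them, and a formal negative charge. N1 carries three hydrogens, H1 among them, and a formal positive charge. The two hydrogens that move therefore start on neighbouring atoms, one on boron and one on nitrogen.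

Which molecule receives them? It is the imine `C/[N:2]=[CH:9]/C1CC1`. N2 bears a methyl group and is joined to C9 by a double bond. C9 bears one hydrogen and a cyclopropyl group. That group is a three-membered carbon ring, and none of its bonds is among those that change. The methyl group also keeps all its bonds.

Where does each hydrogen end up? H1 passes from nitrogen to nitrogen, from N1 to N2. H3 passes from boron to carbon, from B3 to C9.

What is new in the products? The amine `C[NH:2][CH2:9]C1CC1` has an N-H bond at N2 and a second hydrogen at C9. In the other product, `[BH2:3][NH2:1]`, B3 and N1 each bear two hydrogens, and both atoms are neutral as drawn.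

Barriers from the separated molecules, in electronic energy, in the gas phase, on geometries optimised at B3LYP-D3(BJ)/def2-SVP. This step's barrier reads 6.5 kcal/mol at B3LYP-D3(BJ)/def2-SVP and 13.6 kcal/mol at ωB97M-V/def2-TZVP, a move by +7.1 kcal/mol. The class's own record, 44 steps computed alike: a median move of +7.1 kcal/mol, eight of ten from +6.5 kcal/mol to +8.5 kcal/mol: this step lies inside that span. For a next step of this class computed alike: add the class's median to the barrier at B3LYP-D3(BJ)/def2-SVP and allow for 1.4 kcal/mol: so near the sum came to the barrier at ωB97M-V/def2-TZVP in eight of ten or more of these steps. Held against this step: the sum, 13.6 kcal/mol, lies 0.0 kcal/mol from the barrier at ωB97M-V/def2-TZVP, 13.6 kcal/mol: inside the allowance.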